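Groups on the reacting atoms, from the drawing `c1coc(/[C:4](=[CH:2]\COC[CH:3]=[CH2:1])[CH:8]=[CH2:9])n1>>c1coc([C:4]2=[CH:8][CH2:9][CH2:1][C@@H:3]3COC[C@H:2]32)n1`: C4 carries the oxazolyl group and sits between C2 and C8. C8 ends in the methylene C9. C2 carries a chain of three atoms with an oxygen in the middle, and that chain reaches C3, which ends in the methylene C1.

Two bonds form, C2-C3 and C9-C1. C4-C8 rises to a double bond. C2-C4, C8-C9 and C3-C1 each drop to a single bond. The product is a six-membered carbon ring fused to a five-membered ring holding the oxygen. The ring fusion on this path is trans.

The step drawn here, read from left to right, is an intramolecular Diels-Alder reaction.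

The forecaster reasoned that the unactivated vinyl end and the mildly conjugating oxazolyl group would offer little polarization to lower the barrier. The forecaster expected the short tether to help by holding the reacting ends near one another. It thought the trans fusion would stretch the tether. The forecaster expected C4 to lose some conjugation with the oxazolyl group as it pyramidalized, a mistaken premise, since C4 forms no new sigma bond and stays trigonal. The forecaster concluded that the barrier would sit somewhat above the lower end for intramolecular cycloadditions of unactivated partners. Trading two pi bonds for two sigma bonds should run strongly downhill. The forecaster thought the trans-fused framework would pay some of that back in torsion. It assumed the oxazolyl group would stay conjugated with the one remaining double bond alone.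

The level is ωB97M-V/def2-TZVP//B3LYP-D3(BJ)/def2-SVP in the gas phase, the energies are given in electronic energy and a barrier is counted from the reactant at its lowest located minimum, unless something else is named. For the height of this step, the calculation gives a barrier of 23.6 kcal/mol at ωB97M-V/def2-TZVP//B3LYP-D3(BJ)/def2-SVP in the gas phase, in electronic energy, above the reactant at its lowest located minimum. The blind forecast of 24.0 kcal/mol for the barrier in electronic energy above the reactant at its lowest located minimum at ωB97M-V/def2-TZVP//B3LYP-D3(BJ)/def2-SVP in the gas phase was 0.4 kcal/mol too high, which counts as a hit.

Next, the same saddle point under other methods. Level after level on the same structures (the saddle point and the minima on both sides, from B3LYP-D3(BJ)/def2-SVP), the barrier in electronic energy above the reactant at its lowest located minimum in the gas phase reads 18.7 kcal/mol at B3LYP-D3(BJ)/def2-SVP, 21.3 kcal/mol at B3LYP/6-31G(d), 15.9 kcal/mol at PBE0-D3(BJ)/def2-SVP, 24.2 kcal/mol at ωB97X-D/6-311+G(d,p) and 23.6 kcal/mol at ωB97M-V/def2-TZVP. Now each one against the method that built the geometry. With B3LYP-D3(BJ)/def2-SVP as the reference, B3LYP/6-31G(d)//B3LYP-D3(BJ)/def2-SVP gives a barrier, counted from the reactant at its lowest located minimum, that is 2.6 kcal/mol higher, in electronic energy in the gas phase. In the opposite direction, with B3LYP-D3(BJ)/def2-SVP as the reference, PBE0-D3(BJ)/def2-SVP//B3LYP-D3(BJ)/def2-SVP gives a barrier, counted from the reactant at its lowest located minimum, that is 2.8 kcal/mol lower, in electronic energy in the gas phase. Third, with B3LYP-D3(BJ)/def2-SVP as the reference, ωB97X-D/6-311+G(d,p)//B3LYP-D3(BJ)/def2-SVP gives a barrier, counted from the reactant at its lowest located minimum, that is 5.5 kcal/mol higher, in electronic energy in the gas phase.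

Now where the step leads. The closure carries a -42.4 kcal/mol reaction energy at ωB97M-V/def2-TZVP//B3LYP-D3(BJ)/def2-SVP in the gas phase, in electronic energy, between the minima at the two ends of the path. The path also has a -40.2 kcal/mol reaction energy at B3LYP-D3(BJ)/def2-SVP in the gas phase, in electronic energy, between the minima at the two ends of the path. Then there is a -41.4 kcal/mol reaction energy at ωB97M-V/def2-TZVP//B3LYP-D3(BJ)/def2-SVP in the gas phase, in electronic energy, between the reactant and the product, each at its lowest located minimum. The blind forecast of -36.0 kcal/mol for the reaction energy in electronic energy between the reactant and the product, each at its lowest located minimum at ωB97M-V/def2-TZVP//B3LYP-D3(BJ)/def2-SVP in the gas phase was 5.4 kcal/mol too high.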